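`Brc1ccc([N+:3]([BH3-:4])=[CH2:6])cc1`

I start with the atoms. N3 carries three groups: a benzene ring with bromine para to it, the boron B4, and the methylene carbon C6. N3 is drawn with a formal plus charge and a double bond to C6. B4 is drawn with a formal minus charge and three hydrogens. One of those hydrogens is named H4. That is the atom I follow. C6 carries two hydrogens, and N3 is its only other neighbour. Now I write the step down: `Brc1ccc([N+:3]([BH3-:4])=[CH2:6])cc1>>Brc1ccc([N:3]([BH2:4])[CH3:6])cc1`.

I read the right side. C6 carries three hydrogens there, so it has become a methyl group. B4 keeps two hydrogens. N3 and B4 show no formal charge on that side. So I can list the changes. H4-C6 forms. B4-H4 breaks. C6-N3 drops to a single bond. That is one bond formed and one bond broken, and H4 is the atom common to both.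

The step drawn here, read from left to right, is a hydride shift from boron to carbon in the Lewis adduct of a borane and an imine. The step starts from the Lewis adduct of the borane and the imine, and the B-N bond stays; the saddle point and the path are computed here for that adduct alone, in the gas phase.

I fix my terms now, ahead of any number. Energies are given in electronic energy at B3LYP-D3(BJ)/def2-SVP in the gas phase and a barrier is counted from the minimum at the reactant end of the path, unless something else is named. The charges are IAO charges and the bond orders are of Wiberg's kind, in the IAO basis.

I have three things to settle: the place of the transition state, the height of the barrier, and how far the bond changes have come at the transition state. I take them one at a time.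

Where does the transition state lie? The transition state lies at 17% of the stretch of the path in which the bonds change.

I look at H4-C6 and B4-H4 on the path. Once 17% of the stretch of the path in which the bonds change lies behind, the electronic energy at B3LYP-D3(BJ)/def2-SVP in the gas phase has come to 26.4 kcal/mol above the minimum at the reactant end of the path; H4-C6 measures 1.99 Å (bond order 0.10), B4-H4 measures 1.26 Å (0.81).

How high is the barrier? The climb comes out as a barrier of 26.4 kcal/mol above the minimum at the reactant end of the path, in electronic energy at B3LYP-D3(BJ)/def2-SVP in the gas phase. Beside it stands a barrier of 26.5 kcal/mol above the minimum at the reactant end of the path, in electronic energy at ωB97M-V/def2-TZVP//B3LYP-D3(BJ)/def2-SVP in the gas phase.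

How far have the bond changes come at the transition state? Judged by how far the bond changes have come at the transition state, 14% on average (under 40% early, over 60% late), the transition state is early; the per cent of the stretch says where it lies on the way, which is another measure.

That settles my three things. The path runs in one stage.

I return to H4-C6 and B4-H4 now, at a new point on the path. Once 77% of the stretch of the path in which the bonds change lies behind, the electronic energy at B3LYP-D3(BJ)/def2-SVP in the gas phase has come to 0.8 kcal/mol above the minimum at the reactant end of the path; H4-C6 measures 1.14 Å (bond order 0.80), B4-H4 measures 1.75 Å (0.12).

The point at 77% of that stretch is not the path's end: its energy stands 33.2 kcal/mol above the minimum at the product end of the path. The calculation gives a reaction energy that comes to -32.4 kcal/mol between the minima at the two ends of the path, in electronic energy at B3LYP-D3(BJ)/def2-SVP in the gas phase.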